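The bonds that change can be read off the labelled reaction `C[C:3](C/[CH:1]=[CH:2]\C)=[C:6]=O>>C[C:3]12C[CH:1]1[CH:2](C)[C:6]2=O`. The reactant is an open chain in which a ketene bearing a methyl group is joined through one methylene group to a cis alkene that ends in a methyl group. The product is a bicyclic ketone, a cyclobutanone fused to a cyclopropane. Two bonds form, C3-C1 and C2-C6, and no bond breaks.

Reactant end of the path, transition state, product end: in that order, the Wiberg orders (IAO basis, at B3LYP-D3(BJ)/def2-SVP) of the bonds that change: C3-C1 0.00, 0.24, 0.88; C2-C6 0.00, 0.53, 0.92; C3-C6 1.69, 1.40, 0.98; C1-C2 1.92, 1.32, 0.98.

C2-C6 joins the methyl-bearing alkene carbon to the carbonyl carbon of the ketene, whereas C3-C1 joins the substituted ketene carbon to the alkene carbon next to the methylene group. In the calculation, among the bonds that form or break the one furthest along at the transition state is C2-C6, which forms, at 57% of its change in bond order; the one least far along is C3-C1, which forms, at 27%. Over the bonds that form or break (C3-C1 and C2-C6), and not over those that only change their order, the synchronicity at the transition state comes to 0.64; at 1 all of them would have gone through the same share of their change in bond order.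

Atom by atom, the IAO charge, at B3LYP-D3(BJ)/def2-SVP, in e at the reactant end of the path, the transition state, the product end: C3 -0.19, -0.10, -0.03; C6 0.40, 0.32, 0.37; C2 -0.12, -0.14, -0.15; C1 -0.15, -0.03, -0.12.

C1 is the alkene carbon attached to the methylene tether, and in the product it belongs to both rings. The computed charges show that on the way to the transition state C1 has become more positive by 0.12 e: the largest such shift among the labelled atoms. Added up over the changing bonds that end at one atom, the Wiberg orders at the reactant end of the path, at the transition state and at the product end come to: C1 (C3-C1 and C1-C2): 1.92, 1.56, 1.86, lowest at the transition state.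

The four reacting carbons, those of the alkene and those of the ketene carbon-carbon double bond, close a ring of four atoms at the transition state. For this ring closure the calculation gives a barrier of 29.8 kcal/mol in electronic energy above the minimum at the reactant end of the path at ωB97M-V/def2-TZVP//B3LYP-D3(BJ)/def2-SVP in the gas phase.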